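Exam question: how does the step `CN1[CH2:1][CH:8]=[C:5](O[Si](C)(C)C)[CH2:7]1>>Cn1[cH:1][cH:8][c:5](O[Si](C)(C)C)[cH:7]1.[H][H]` run along its path, and where on that path does its transition state lie?

The answer starts from the groups on the reactant. The ring counts five atoms, the nitrogen and four carbons, and the nitrogen carries a methyl group. C1 and C7 are the two ring carbons bonded to that nitrogen. Each is a methylene carbon with two hydrogens, H1 being one of the pair on C1 and H7 one of the pair on C7. The other neighbour of C1 is C8, a ring carbon with one hydrogen. The other neighbour of C7 is C5, which carries the trimethylsilyloxy group. C8 and C5 share the one double bond of the ring. H1 and H7 therefore stand on carbons linked through the nitrogen. On the product side the methyl group and the silyl ether are still in place, now on a pyrrole ring, and beside that ring stands a molecule of dihydrogen. The second hydrogen on C1 and the second on C7 stay on their carbons.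

Two bonds must break, H1-C1 and C7-H7, and one must form, H1-H7. Inside the ring, C1-C8 and C5-C7 gain double-bond character, and C8-C5 drops to a single bond. As drawn, from left to right, this step is a loss of dihydrogen from a five-membered ring (a 1,4-elimination across the ring).

Three questions are open. Where on the path does the transition state lie? Do the bonds to hydrogen change together or one after the other? How high is the barrier, and how do the two ends of the path stand against each other?

For the numbers, energies are given in electronic energy at B3LYP-D3(BJ)/def2-SVP in the gas phase, unless something else is named, and a barrier is counted from the minimum at the reactant end of the path. For the bonds, the charges are IAO charges and the bond orders are of Wiberg's kind, in the IAO basis.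

In the calculation, the path runs in one stage, and the transition state lies at 36% of the stretch of the path in which the bonds change. At that place the eye goes to the contact H1-H7 and to the bonds H1-C1 and C7-H7: at 36% of the stretch of the path in which the bonds change the electronic energy at B3LYP-D3(BJ)/def2-SVP in the gas phase is 47.5 kcal/mol above the minimum at the reactant end of the path, with H1-H7 at 1.11 Å (bond order 0.40), H1-C1 at 1.51 Å (0.48), C7-H7 at 1.51 Å (0.47). The climb to this point is the barrier of the step, for which the calculation gives a 47.5 kcal/mol barrier in electronic energy above the minimum at the reactant end of the path at B3LYP-D3(BJ)/def2-SVP in the gas phase, and, beside it, a 50.0 kcal/mol barrier in electronic energy above the minimum at the reactant end of the path at ωB97M-V/def2-TZVP//B3LYP-D3(BJ)/def2-SVP in the gas phase.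

Judged by how far the bond changes have come, the transition state is central. The two bonds to carbon are the next thing to compare. C7-H7 and H1-C1 are about equally far along at the transition state.

The question of order needs all three bonds across the path, so each one is now placed on the stretch by itself. H1-C1 is half changed at 36% of the stretch of the path in which the bonds change, C7-H7 is half changed at 36% of that stretch, and H1-H7 is half changed at 41% of that stretch. Taken in pairs, along the path H1-C1 and H1-H7 change together, along the path C7-H7 and H1-H7 change together, and along the path C7-H7 and H1-C1 change together.

Beyond the barrier, the same three bonds are looked at once more: at 98% of the stretch of the path in which the bonds change the electronic energy at B3LYP-D3(BJ)/def2-SVP in the gas phase is 18.2 kcal/mol above the minimum at the reactant end of the path, with H1-H7 at 0.77 Å (bond order 0.93), H1-C1 at 2.16 Å (0.04), C7-H7 at 2.14 Å (0.05). The point at 98% of that stretch is not the path's end: its energy stands 10.5 kcal/mol above the minimum at the product end of the path. The calculation gives a reaction energy of 7.7 kcal/mol in electronic energy between the minima at the two ends of the path at B3LYP-D3(BJ)/def2-SVP in the gas phase.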